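In `c1ccc([C:4]([CH:6]=[C:5]=[O:7])=[O:1])cc1.C[C:9](CC(F)(F)F)=[O:2]>>C[C@@:9]1(CC(F)(F)F)[O:1][C:4](c2ccccc2)=[CH:6][C:5](=[O:7])[O:2]1` the bonds to be made are O1-C9 and C5-O2, and the remaining changes among the drawn bonds are changes of bond order. As drawn, from left to right, this step is a [4+2] cycloaddition of an alpha-oxoketene with a carbonyl compound to a 1,3-dioxin-4-one. One reactant, `c1ccc([C:4]([CH:6]=[C:5]=[O:7])=[O:1])cc1`, is a ketene that carries a benzoyl group. Its ketene carbon C5 is doubly bonded to O7 on one side and to C6 on the other. C6 bears a hydrogen and is singly bonded to C4, and C4 bears the phenyl ring and is doubly bonded to O1. The chain O1, C4, C6, C5 is the four-atom component of the cycloaddition. The other reactant, `C[C:9](CC(F)(F)F)=[O:2]`, is a ketone. Its carbonyl carbon C9 bears a methyl group and a methylene group that ends in a trifluoromethyl group, and its carbonyl oxygen is O2. C9 and O2 are the two-atom component. The two ends of the chain bond to the two atoms of this carbonyl group: O1 bonds to C9, and C5 bonds to O2. Within the chain, O1-C4 drops to a single bond, C4-C6 rises to a double bond and C6-C5 drops to a single bond. Within the ketone, C9-O2 drops to a single bond. The product, `C[C@@:9]1(CC(F)(F)F)[O:1][C:4](c2ccccc2)=[CH:6][C:5](=[O:7])[O:2]1`, holds a six-membered ring of O1, C4, C6, C5, O2 and C9. C9 is now a stereocentre that bears two ring oxygens, the methyl group and the methylene group with its trifluoromethyl end, and the ring carbon C5 bears the carbonyl oxygen O7. Geometries from B3LYP-D3(BJ)/def2-SVP; on them electronic energies in the gas phase, barriers from the complex of the two partners. Counted from the separated molecules this step's barrier at M06-2X/def2-TZVP is 4.6 kcal/mol: the two first bind to a complex 7.5 kcal/mol below them, and it is from that complex that the climb to the saddle point starts; so the barriers here count from it. -1.0 kcal/mol: by so much this step's barrier moves from M06-2X/def2-TZVP, 12.1 kcal/mol, to ωB97M-V/def2-TZVP, 11.1 kcal/mol. That move has a median of -1.1 kcal/mol in its class (248 steps computed alike) and runs from -1.5 kcal/mol to -0.7 kcal/mol in eight of ten: this step lies inside that span. A next step of this class computed alike: its barrier at M06-2X/def2-TZVP plus the class's median, give or take 0.4 kcal/mol, is what to expect at ωB97M-V/def2-TZVP: it held in eight of ten or more of these steps. For this step the sum is 11.0 kcal/mol and the barrier at ωB97M-V/def2-TZVP 11.1 kcal/mol: 0.1 kcal/mol apart, within the allowance; taken as it is, the barrier at M06-2X/def2-TZVP misses that at ωB97M-V/def2-TZVP by 1.0 kcal/mol; this step is one of the 248 steps counted.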